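Ring first. I want the atoms in which the bonds change, and I read them off the step as drawn: `[N-:8]=[N+:1]=[O:5].Fc1ccc([C:3]#[CH:7])cc1>>Fc1ccc(-[c:3]2[o:5][n:1][n:8][cH:7]2)cc1`. At the saddle point the reacting atoms form a ring of five atoms, and I walk round it: O5, N1, N8, C7, C3, back to O5. As drawn, from left to right, this step is a 1,3-dipolar cycloaddition of nitrous oxide to an alkyne.

I sort the atoms now. In `[N-:8]=[N+:1]=[O:5]` the chain runs N8, N1, O5, with N1 in the middle. In `[CH:7]#[C:3]c1ccc(F)cc1` the triple bond joins C3 and C7. C3 carries the benzene ring with the fluorine, and C7 carries the hydrogen. Two bonds form: O5-C3 and N8-C7. The oxygen end goes to the substituted carbon, the terminal nitrogen to the carbon with the hydrogen. The product still links O5 to N1, N1 to N8 and C3 to C7. That is the connectivity.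

Now the energy. I hold on to one set of geometries: the saddle point and the minima on both sides were optimised at B3LYP-D3(BJ)/def2-SVP. Every other level is a single point on those geometries. I have three questions. How high is the barrier at the geometry's own level? What does each further level give for it? And what does each give for the reaction energy?

I fix the convention: unless something else is named, barriers are counted from the separated molecules and given in electronic energy, in the gas phase, at B3LYP-D3(BJ)/def2-SVP. The calculation gives a barrier that comes to 23.2 kcal/mol above the separated molecules, in electronic energy at B3LYP-D3(BJ)/def2-SVP in the gas phase. Between the two sides I write down a -45.9 kcal/mol reaction energy between the separate, relaxed molecules of the two sides, in electronic energy at B3LYP-D3(BJ)/def2-SVP in the gas phase. That is my reference pair.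

I move to the first single point. It carries a barrier that comes to 29.2 kcal/mol above the separated molecules, in electronic energy at M06-2X/6-311+G(d,p)//B3LYP-D3(BJ)/def2-SVP in the gas phase. For the two sides it carries a -45.4 kcal/mol reaction energy between the separate, relaxed molecules of the two sides, in electronic energy at M06-2X/6-311+G(d,p)//B3LYP-D3(BJ)/def2-SVP in the gas phase. Going from B3LYP-D3(BJ)/def2-SVP to M06-2X/6-311+G(d,p)//B3LYP-D3(BJ)/def2-SVP, in electronic energy in the gas phase, raises the barrier, counted from the separated molecules, by 6.0 kcal/mol.

I move to the second single point. The same two questions. The saddle point comes out with a barrier that comes to 29.1 kcal/mol above the separated molecules, in electronic energy at ωB97X-D/6-311+G(d,p)//B3LYP-D3(BJ)/def2-SVP in the gas phase. The two sides come out with a -45.1 kcal/mol reaction energy between the separate, relaxed molecules of the two sides, in electronic energy at ωB97X-D/6-311+G(d,p)//B3LYP-D3(BJ)/def2-SVP in the gas phase. Going from B3LYP-D3(BJ)/def2-SVP to ωB97X-D/6-311+G(d,p)//B3LYP-D3(BJ)/def2-SVP, in electronic energy in the gas phase, raises the barrier, counted from the separated molecules, by 5.9 kcal/mol.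

One single point remains. The same two questions again. I write down a barrier that comes to 26.1 kcal/mol above the separated molecules, in electronic energy at PBE0-D3(BJ)/def2-TZVP//B3LYP-D3(BJ)/def2-SVP in the gas phase. Its partner is a -48.1 kcal/mol reaction energy between the separate, relaxed molecules of the two sides, in electronic energy at PBE0-D3(BJ)/def2-TZVP//B3LYP-D3(BJ)/def2-SVP in the gas phase. Going from B3LYP-D3(BJ)/def2-SVP to PBE0-D3(BJ)/def2-TZVP//B3LYP-D3(BJ)/def2-SVP, in electronic energy in the gas phase, raises the barrier, counted from the separated molecules, by 2.9 kcal/mol.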